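What can be read off the drawing before any number is asked for? The reactant is `C=C(C)C(O)C(C)(C)NN`, with labels `C[C:3](=[CH2:4])[CH:5](O)[C:2](C)(NN)[CH3:9]`. C5 carries a hydroxyl group and sits between C3 and C2. C3 bears a methyl group and is doubly bonded to the terminal methylene carbon C4. C2 has no hydrogen of its own: it holds the hydrazinyl group, one plain methyl group, and the methyl carbon C9 that carries H9. The products are `CC(C)=CO` and `C=C(C)NN`.

Which bonds have to change? C4-H9 forms. C9-H9 breaks, and C2-C5 breaks. C2-C9 rises to a double bond, C3-C5 rises to a double bond, and C4-C3 drops to a single bond. The reacting atoms H9, C9, C2, C5, C3 and C4 form a ring of six atoms at the transition state.

What would somebody say who had only these structures? The forecaster reasoned that the nitrogen on C2 and the oxygen on C5 would each support the double bond growing next to it. It reasoned that this support should bring the barrier below that of an unsubstituted case of the same kind. The forecaster thought that a carbon-carbon single bond would still have to be close to broken at the top, so the climb was expected to stay costly. The forecaster argued that the nitrogen lone pair should make positive character at C2 cheap, and that the oxygen should support what builds up on C5. From this it expected C2-C5 to change before C9-H9. The forecaster judged the step to cost energy overall, so the transition state was expected to be late. It also expected a single saddle with no intermediate, a path in one stage.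

A sceptic needs conventions before numbers. On the energies, the level is B3LYP-D3(BJ)/def2-SVP in the gas phase and the energies are given in electronic energy, unless something else is named; a barrier is counted from the minimum at the reactant end of the path. On the bonds, bond orders are Wiberg bond orders in the IAO basis.

Where do H9 and the two carbons C2 and C5 stand at the reactant end of the stretch? In the calculation, at 1% of the stretch of the path in which the bonds change the electronic energy at B3LYP-D3(BJ)/def2-SVP in the gas phase is 15.3 kcal/mol above the minimum at the reactant end of the path, with C4-H9 at 2.09 Å (bond order 0.03), C9-H9 at 1.10 Å (0.92), C2-C5 at 1.77 Å (0.83).

The next thing to look at is the product end, where H9 has changed its partner and the two fragments stand apart. There, at 100% of that stretch the energy is 20.7 kcal/mol, with C4-H9 at 1.10 Å (bond order 0.89), C9-H9 at 1.97 Å (0.05), C2-C5 at 2.63 Å (0.04).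

How high is the top between these two points? The path passes over a 43.7 kcal/mol barrier in electronic energy above the minimum at the reactant end of the path at B3LYP-D3(BJ)/def2-SVP in the gas phase. A single-point energy on the same geometries yields a 55.1 kcal/mol barrier in electronic energy above the minimum at the reactant end of the path at ωB97M-V/def2-TZVP//B3LYP-D3(BJ)/def2-SVP in the gas phase. The blind forecast of 38.0 kcal/mol for the barrier in electronic energy above the minimum at the reactant end of the path at B3LYP-D3(BJ)/def2-SVP in the gas phase was 5.7 kcal/mol too low.

Where on the stretch does that top lie? The computed path says that the transition state lies at 64% of the stretch of the path in which the bonds change. As to its position, the blind forecast that the transition state would be late does not hold: judged by how far the bond changes have come, the transition state is central.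

How many stages does the path have? The forecast that the path would run in one stage holds: the path runs in one stage.

Which of the two breaking bonds has come how far at the top? There, C2-C5 is further along than C9-H9 at the transition state. Now the sequence along the whole path: the blind forecast that C2-C5 would change before C9-H9 along the path has the numbers leaning in its favour: they put C2-C5 ahead, though not by enough on every measure for a firm call.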